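`C/[N+:6]([CH2-:7])=[CH:5]/[C:2](C)=O.FC[C:9]#[CH:4]`

I see an acetyl group on C5 and a methyl group on N6 in the drawing: `C/[N+:6]([CH2-:7])=[CH:5]/[C:2](C)=O.FC[C:9]#[CH:4]>>C[N:6]1[CH2:7][CH:4]=[C:9](CF)[C@@H:5]1[C:2](C)=O`. C5 is double-bonded to N6, and N6 carries the formal positive charge. C7 is a bare methylene end with the formal negative charge. On the other partner, C9 bears the fluoromethyl group and C4 bears only a hydrogen. Two bonds form: C5-C9 and C7-C4. In the product, C9 and C4 share a double bond, and C5-N6 has dropped to a single bond. The product ring has five atoms, one of them nitrogen. I commit to that reading.

As drawn, from left to right, this step is a 1,3-dipolar cycloaddition of an azomethine ylide to an alkyne.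

How high is the climb? From the structures one would expect the acetyl group to spread the negative charge and leave the ylide less reactive. The forecaster reasoned that the fluoromethyl group would activate the alkyne only slightly. It thought bending the stiff triple bond should cost energy. And the energy released? The forecaster expected strong new sigma bonds and a neutral product to make the step strongly exothermic.

Now I leave the structures for the calculation. The setting, unless another is named: electronic energy, ωB97M-V/def2-TZVP//B3LYP-D3(BJ)/def2-SVP, the gas phase, with a barrier measured from the separated molecules. The calculation gives a 2.9 kcal/mol barrier above the separated molecules, in electronic energy at ωB97M-V/def2-TZVP//B3LYP-D3(BJ)/def2-SVP in the gas phase. The blind forecast of 13.0 kcal/mol for the barrier in electronic energy above the separated molecules at ωB97M-V/def2-TZVP//B3LYP-D3(BJ)/def2-SVP in the gas phase was 10.1 kcal/mol too high.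

I take the kinds of energy one at a time. Zero-point energy brings a 4.0 kcal/mol barrier above the separated molecules, in electronic energy with zero-point energy at ωB97M-V/def2-TZVP//B3LYP-D3(BJ)/def2-SVP in the gas phase. Enthalpy brings a 3.5 kcal/mol barrier above the separated molecules, in enthalpy at ωB97M-V/def2-TZVP//B3LYP-D3(BJ)/def2-SVP in the gas phase. Free energy comes with a 16.9 kcal/mol barrier above the separated molecules, in free energy (harmonic, 1 atm) at ωB97M-V/def2-TZVP//B3LYP-D3(BJ)/def2-SVP in the gas phase. I treat the low modes next. After Grimme, each vibration's entropy lies between that of a harmonic oscillator and that of a free rotor, and the softer the vibration, the closer to the rotor, while zero-point energy and enthalpy stay harmonic. That treatment brings a 17.1 kcal/mol barrier above the separated molecules, in free energy (low modes after Grimme, 1 atm) at ωB97M-V/def2-TZVP//B3LYP-D3(BJ)/def2-SVP in the gas phase. Then I change the standard state. The harmonic treatment there brings a 15.0 kcal/mol barrier above the separated molecules, in free energy (harmonic, 1 M) at ωB97M-V/def2-TZVP//B3LYP-D3(BJ)/def2-SVP in the gas phase. The Grimme treatment there brings a 15.2 kcal/mol barrier above the separated molecules, in free energy (low modes after Grimme, 1 M) at ωB97M-V/def2-TZVP//B3LYP-D3(BJ)/def2-SVP in the gas phase.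

So far I have counted from the separated molecules. Next I find a 9.0 kcal/mol barrier above the complex of the two partners, in electronic energy at ωB97M-V/def2-TZVP//B3LYP-D3(BJ)/def2-SVP in the gas phase. The Grimme treatment on that same count brings a 10.5 kcal/mol barrier above the complex of the two partners, in free energy (low modes after Grimme, 1 M) at ωB97M-V/def2-TZVP//B3LYP-D3(BJ)/def2-SVP in the gas phase. Counted from the complex of the two partners the barrier in electronic energy at B3LYP-D3(BJ)/def2-SVP in the gas phase is 9.1 kcal/mol higher than counted from the separated molecules. One caution: in a basis of this size each partner borrows the other's basis functions once the two are close, which lowers the complex and the transition state by a few kcal/mol against the separated molecules (basis-set superposition).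

Now I go to the far end of the path. The blind forecast of -60.0 kcal/mol for the reaction energy in electronic energy between the separate, relaxed molecules of the two sides at ωB97M-V/def2-TZVP//B3LYP-D3(BJ)/def2-SVP in the gas phase was 13.6 kcal/mol too high. The step has a reaction energy that comes to -73.6 kcal/mol between the separate, relaxed molecules of the two sides, in electronic energy at ωB97M-V/def2-TZVP//B3LYP-D3(BJ)/def2-SVP in the gas phase. The path has a reaction energy that comes to -64.6 kcal/mol between the minima at the two ends of the path, in electronic energy at ωB97M-V/def2-TZVP//B3LYP-D3(BJ)/def2-SVP in the gas phase. I also note a reaction energy that comes to -60.0 kcal/mol between the minima at the two ends of the path, in electronic energy at B3LYP-D3(BJ)/def2-SVP in the gas phase.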